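Start with what sits on the reacting atoms. `C[c:9]1o[c:3](C)[cH:1][cH:8]1` has a methyl group on C3 and another on C9, the two ring carbons beside the oxygen, with one hydrogen each on C1 and C8. `CC/[CH:4]=[N:5]/C` has an ethyl group and one hydrogen on C4, and a methyl group on N5. Nothing else is attached to the carbon-nitrogen double bond.

The reaction as drawn is `C[c:9]1o[c:3](C)[cH:1][cH:8]1.CC/[CH:4]=[N:5]/C>>CC[C@H:4]1[C@@:9]2(C)O[C@:3](C)([CH:1]=[CH:8]2)[N:5]1C`. C9-C4 forms and C3-N5 forms, C4-N5 drops to a single bond, and C8-C1 rises to a double bond. C3 and C9 each end up with four non-hydrogen neighbours, and the ring oxygen becomes a bridge between them.

The bonds are the same on both paths, and the fork lies in the way the two partners meet. The exo path leads to `CC[C@@H:4]1[N:5](C)[C@@:3]2(C)[CH:1]=[CH:8][C@:9]1(C)O2` and the endo path to `CC[C@@H:4]1[N:5](C)[C@:3]2(C)[CH:1]=[CH:8][C@@:9]1(C)O2`. Both names refer to the ethyl group on C4. On each path the reacting atoms form a ring of six atoms at the transition state.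

The forecaster reasoned that the imine had no carbonyl or cyano group to offer any attraction toward the inner carbons of the diene. To the forecaster an ethyl group tucked under the ring would take up more room than a methyl group on nitrogen in the same place. The forecaster expected that the exo path would have the lower barrier. It reasoned that the gap would be small since the two groups differed by one carbon.

For the energies, the level is ωB97M-V/def2-TZVP//B3LYP-D3(BJ)/def2-SVP in the gas phase, the energies are given in electronic energy and a barrier is counted from the separated molecules, unless something else is named. The blind forecast that the exo path would have the lower barrier holds: the barrier in electronic energy above the separated molecules at ωB97M-V/def2-TZVP//B3LYP-D3(BJ)/def2-SVP in the gas phase on the exo path, 27.4 kcal/mol, is lower than that on the endo path, 30.8 kcal/mol. Now the size of the gap. The blind forecast of 1.5 kcal/mol for the gap by which the exo path would lie below the other, both barriers taken in electronic energy above the separated molecules at ωB97M-V/def2-TZVP//B3LYP-D3(BJ)/def2-SVP in the gas phase, came out 1.9 kcal/mol too small, which counts as a hit.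

The exo path is favoured over the endo path, of the paths computed, and the barrier in electronic energy above the separated molecules at ωB97M-V/def2-TZVP//B3LYP-D3(BJ)/def2-SVP in the gas phase of the exo path lies 3.4 kcal/mol below that of the endo path. On the product side, the exo path has a reaction energy on the exo path of -4.0 kcal/mol in electronic energy between the separate, relaxed molecules of the two sides at ωB97M-V/def2-TZVP//B3LYP-D3(BJ)/def2-SVP in the gas phase. The endo path has a reaction energy on the endo path of -3.0 kcal/mol in electronic energy between the separate, relaxed molecules of the two sides at ωB97M-V/def2-TZVP//B3LYP-D3(BJ)/def2-SVP in the gas phase.

What do the two saddle points look like? The optimised exo structure has C9-C4 at 2.06 Å and C3-N5 at 1.99 Å at the exo transition state. The endo structure has C9-C4 at 1.91 Å and C3-N5 at 2.20 Å at the endo transition state. To see how far each new bond has come, note that the bond orders are of Wiberg's kind, in the IAO basis, at B3LYP-D3(BJ)/def2-SVP. The share of its change in bond order that C9-C4 has made at the endo transition state, 59%, is larger than that at the exo transition state, 52%. On the nitrogen side, the share of its change in bond order that C3-N5 has made at the exo transition state, 47%, is larger than that at the endo transition state, 38%. Within the exo structure, at the exo transition state, C9-C4 and C3-N5 are about equally far along. The transition state is central in both paths.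

One further energy comparison belongs here. The barrier in electronic energy above the separated molecules at B3LYP-D3(BJ)/def2-SVP in the gas phase on the endo path, 28.7 kcal/mol, is higher than that on the exo path, 25.2 kcal/mol.

Does the C9-C4 distance at the transition state go along with the barrier here?

In this pair the lower barrier in electronic energy above the separated molecules at ωB97M-V/def2-TZVP//B3LYP-D3(BJ)/def2-SVP in the gas phase goes with the longer C9-C4 distance at the transition state.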